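`CC(=O)c1cc[c:1]([N:3]=[N+:5]=[N-:4])[n:9]n1>>CC(=O)c1cc[c:1]2[n:3][n:5][n:4][n:9]2n1`

`c1cn[n:9][c:1]([N:3]=[N+:5]=[N-:4])c1>>c1cn[n:9]2[n:4][n:5][n:3][c:1]2c1`

Taken from left to right as drawn, the one reaction is an azide-tetrazole ring closure and so is the other.

The acetyl member and the hydrogen member have the same working end: a six-membered ring with two neighbouring nitrogens, carrying an azide chain on a ring carbon beside one of those nitrogens. Read along that chain, C1 carries N3, N3 carries N5, and N5 carries the end nitrogen N4, while N9 is the ring nitrogen bonded to C1. That is the left-hand side of each reaction. On the right-hand side the open chain is gone and a second ring stands in its place. This new ring has five members, four nitrogens and one carbon, and it shares an edge with the six-membered ring. In terms of atoms, the end of the chain is now bonded to the ring nitrogen: N9-N4 forms, and it is the one new bond as drawn. No bond is lost as drawn. C1-N3 gains double-bond character. The one change from member to member is the group on the ring carbon three bonds from C1: an acetyl group in the acetyl member, a hydrogen in the hydrogen member. That carbon is bonded to the ring nitrogen beside N9, so on both sides of the reaction the group sits further off, on no atom whose bonds change and next to none.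

A difference of 1.0 kcal/mol or less is too close to call; above that, the lower reaction energy is the more negative or less positive one; the four reaction energies are electronic energies, computed at B3LYP-D3(BJ)/def2-SVP; the four numbers rest on the structures optimised in the gas phase; right-hand side less left-hand side, taken between the reactant and the product, each at its lowest located minimum: that is either member's reaction energy.

In the gas phase the reaction energy of the acetyl member is -3.6 kcal/mol and that of the hydrogen member -5.4 kcal/mol; the difference comes to 1.8 kcal/mol, and the lower value belongs to the hydrogen member.

The reaction energies in a conductor-like polarizable continuum model of toluene are -5.6 kcal/mol (the acetyl member) and -7.7 kcal/mol (the hydrogen member): a difference of 2.1 kcal/mol, and the hydrogen member lies lower.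

The difference, the hydrogen member's reaction energy less the acetyl member's, is what a formal exchange would cost or give: the hydrogen member's reaction forwards together with the acetyl member's backwards.

The acetyl member's reaction energy shifts by -2.0 kcal/mol between the gas phase and the conductor-like model of toluene; the hydrogen member's shifts by -2.3 kcal/mol: the difference goes from -1.8 kcal/mol to -2.1 kcal/mol, a change of 0.3 kcal/mol.

From 176 reactions of this class 217 pairs were formed and counted: signs aside, the median is 3.1 kcal/mol for a reaction energy's shift and 0.2 kcal/mol for a difference's change, and 0.4 kcal/mol bounds the change in eight pairs out of ten; ranking is possible in the gas phase for 57 pairs: in the conductor-like model of toluene the ranking comes out the same in 47, opposite in none, too close to call in 10; this pair is part of that count.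

In the case of one more pair from this class, the difference in the gas phase serves as the estimate in the conductor-like model of toluene, to within 0.4 kcal/mol eight times out of ten; of the 57 ranked pairs the ranking survives in 47; the 0.2 kcal/mol of a difference compares with 3.1 kcal/mol for a reaction energy on its own: at least double; whether the continuum model is right in itself, these counts do not say.

The rule, applied to this pair, misses by 0.3 kcal/mol, within the 0.4 kcal/mol allowed; the ranking is the same both times: the hydrogen member lies lower in the gas phase and in the conductor-like model of toluene.

How often such an estimate holds was counted on some computed cases of the class; for further cases it may hold less often.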